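`C=C(C)[C:8](C)([OH:1])[O:2][CH2:4]C`

Bonds that change in this step: C4-O1, C4-O2, O1-C8 and C8-O2, all in `C=C(C)[C:8](C)([OH:1])[O:2][CH2:4]C>>C=C(C)[C:8](C)=[O:2].C[CH2:4][OH:1]`. This step is classed by the bonds that change in it: a carbon-oxygen bond forms, two carbon-oxygen bonds break and a carbon-oxygen single bond becomes a double bond; the other members are steps that start from one molecule, taken from two public data sets and computed anew, that share this pattern. Membership goes by the changing bonds and by which of them share an atom, not by what else the molecule bears; the largest member has 10 non-hydrogen atoms.

The reactant is a single open-chain molecule, a hemiketal. C8 bears four groups: a methyl group, an isopropenyl group, the hydroxyl oxygen O1 and the ether oxygen O2. O1 carries one hydrogen. O2 joins C8 to C4, and C4 is the methylene carbon of an ethyl group, with two hydrogens and a methyl group on it. Reading along the chain, the reacting atoms run O1, C8, O2, C4, with O1 and C4 at its two ends. C4-O1 forms between those ends, and at the saddle point the reacting atoms form a ring of four atoms. C4-O2 breaks, which takes the ethyl group off O2 and puts it on O1. O1-C8 breaks as well, and the single molecule comes apart into two. C8-O2 rises to a double bond. In the ketone `C=C(C)[C:8](C)=[O:2]`, O2 is the carbonyl oxygen, and C8 now has three neighbours: the methyl carbon, the isopropenyl carbon and O2. In ethanol, `C[CH2:4][OH:1]`, C4 now bears O1, which is the hydroxyl oxygen of the new molecule.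

One level throughout, B3LYP-D3(BJ)/def2-SVP, geometries and harmonic frequencies included; 298.15 K, an ideal gas at 1 atm; in this class one molecule passes through the saddle point; each barrier is taken from the minimum at the reactant end of the path. The Gibbs free energy of activation is the electronic barrier plus the changes in zero-point energy and thermal enthalpy, plus the entropy term, which is minus the temperature times the change in entropy. -2.6 kcal/mol: that is the correction of this step, whose barrier is 74.3 kcal/mol in electronic energy and 71.7 kcal/mol in free energy. 110 steps of the class are counted: their median correction is -2.1 kcal/mol, and four of five run from -3.4 kcal/mol to -0.9 kcal/mol; this step's correction lies inside that range. An estimate for a further step of the class: its electronic barrier with 2.1 kcal/mol taken off, give or take 1.3 kcal/mol; at least four counted steps in five bear that out. What the median correction gives here, 72.2 kcal/mol, misses the computed 71.7 kcal/mol by 0.5 kcal/mol: inside the margin.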